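The question is how high the barrier of this step stands and what that number depends on: `C[c:1]1[cH:6][cH:7]c(=O)o[cH:5]1.CN(C)C(=O)[C:9]#[CH:2]>>CN(C)C(=O)[C:9]1=[CH:2][C@@H:7]2C(=O)O[C@H:5]1[C:1](C)=[CH:6]2`. In the ring of the first reactant, C1 carries the methyl group, C5 stands next to the ring oxygen, and C7 stands next to the ring carbonyl carbon. In the alkyne, C9 carries the dimethylamide group and C2 carries one hydrogen. Two bonds form, C7-C2 and C5-C9, and in the product the ring carbonyl carbon and the ring oxygen span C7 and C5 as a bridge. The step drawn here, read from left to right, is a Diels-Alder reaction of a 2-pyrone with an alkyne.

The forecaster reasoned that the dimethylamide group would withdraw electrons from the triple bond and lower its empty orbital. The forecaster thought that the pyrone would have to give up its delocalization, and it mistakenly reasoned that a diene locked in a ring would add to that price, when the lock in fact holds the diene in the s-cis shape that the reaction needs. The forecaster expected a barrier above that of a simple open-chain diene adding to an activated alkyne. The forecaster argued that turning two pi bonds into two sigma bonds should pay strongly, but it thought that the lost delocalization and the new bicyclic bridge would take back part of that gain. The product was still expected to lie clearly below the separated reactants.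

For the numbers that follow, energies are given in electronic energy at ωB97M-V/def2-TZVP//B3LYP-D3(BJ)/def2-SVP in the gas phase, unless something else is named, and a barrier is counted from the separated molecules. The calculation gives a 17.2 kcal/mol barrier in electronic energy above the separated molecules at ωB97M-V/def2-TZVP//B3LYP-D3(BJ)/def2-SVP in the gas phase. The blind forecast of 24.0 kcal/mol for the barrier in electronic energy above the separated molecules at ωB97M-V/def2-TZVP//B3LYP-D3(BJ)/def2-SVP in the gas phase lies 6.8 kcal/mol over the calculated value.

Two partners also offer a second starting point, the complex that they form. Counted that way, the step has a 26.8 kcal/mol barrier in electronic energy above the complex of the two partners at ωB97M-V/def2-TZVP//B3LYP-D3(BJ)/def2-SVP in the gas phase. How far apart do the two starting points lie? Counted from the complex of the two partners the barrier in electronic energy at B3LYP-D3(BJ)/def2-SVP in the gas phase is 12.5 kcal/mol higher than counted from the separated molecules. One caution: in a basis of this size each partner borrows the other's basis functions once the two are close, which lowers the complex and the transition state by a few kcal/mol against the separated molecules (basis-set superposition).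

Next comes the method, with the structures left as they are. Keeping the structures of the saddle point and of the minima on both sides as B3LYP-D3(BJ)/def2-SVP gave them, the barrier in electronic energy above the separated molecules in the gas phase is 12.6 kcal/mol at B3LYP-D3(BJ)/def2-SVP, 14.8 kcal/mol at M06-2X/6-31G(d), 17.9 kcal/mol at M06-2X/def2-TZVP, 19.9 kcal/mol at ωB97X-D/def2-TZVP and 17.2 kcal/mol at ωB97M-V/def2-TZVP. Set against the level of the geometries, in electronic energy in the gas phase, the change from B3LYP-D3(BJ)/def2-SVP to M06-2X/6-31G(d)//B3LYP-D3(BJ)/def2-SVP raises the barrier, counted from the separated molecules, by 2.2 kcal/mol. With the triple-zeta basis, in electronic energy in the gas phase, the change from B3LYP-D3(BJ)/def2-SVP to M06-2X/def2-TZVP//B3LYP-D3(BJ)/def2-SVP raises the barrier, counted from the separated molecules, by 5.3 kcal/mol. The third comparison is this: in electronic energy in the gas phase, the change from B3LYP-D3(BJ)/def2-SVP to ωB97X-D/def2-TZVP//B3LYP-D3(BJ)/def2-SVP raises the barrier, counted from the separated molecules, by 7.3 kcal/mol.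

A surrounding continuum is the last thing varied. For acetonitrile, going from the gas phase to a conductor-like polarizable continuum model of acetonitrile at B3LYP-D3(BJ)/def2-SVP, in electronic energy, raises the barrier, counted from the separated molecules, by 2.8 kcal/mol, and going from the gas phase to the SMD (solvation model based on density) continuum model of acetonitrile at B3LYP-D3(BJ)/def2-SVP, in electronic energy, raises the barrier, counted from the separated molecules, by 2.4 kcal/mol. For toluene, going from the gas phase to a conductor-like polarizable continuum model of toluene at B3LYP-D3(BJ)/def2-SVP, in electronic energy, raises the barrier, counted from the separated molecules, by 1.4 kcal/mol, and going from the gas phase to the SMD (solvation model based on density) continuum model of toluene at B3LYP-D3(BJ)/def2-SVP, in electronic energy, raises the barrier, counted from the separated molecules, by 1.5 kcal/mol.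

Where does the step lead? The path ends with a reaction energy of -34.4 kcal/mol in electronic energy between the minima at the two ends of the path at ωB97M-V/def2-TZVP//B3LYP-D3(BJ)/def2-SVP in the gas phase. Its geometries carry a reaction energy of -29.7 kcal/mol in electronic energy between the minima at the two ends of the path at B3LYP-D3(BJ)/def2-SVP in the gas phase. The two sides show a reaction energy of -44.1 kcal/mol in electronic energy between the separate, relaxed molecules of the two sides at ωB97M-V/def2-TZVP//B3LYP-D3(BJ)/def2-SVP in the gas phase. The blind forecast of -28.0 kcal/mol for the reaction energy in electronic energy between the separate, relaxed molecules of the two sides at ωB97M-V/def2-TZVP//B3LYP-D3(BJ)/def2-SVP in the gas phase lies 16.1 kcal/mol over the calculated value.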